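The reaction `C1C[C:6](=[CH2:9])[C:2]1=[CH2:1].CCOC[CH:4]=[O:3]>>CCOC[C@@H:4]1[CH2:1][C:2]2=[C:6](CC2)[CH2:9][O:3]1` starts from two molecules. The first reactant is a four-membered carbon ring with two exocyclic methylene groups on neighbouring ring atoms. C2 and C6 are those neighbours, and they carry the methylene ends C1 and C9. The second reactant is an aldehyde: C4 carries the double bond to O3, one hydrogen and an ethoxymethyl group. C1-C4 forms and C9-O3 forms, which closes a six-membered ring in the product. C1-C2, C6-C9 and C4-O3 each drop to a single bond, and C2-C6 rises to a double bond.

The step drawn here, read from left to right, is a hetero-Diels-Alder reaction of a diene with a heterodienophile.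

The forecaster reasoned that the small ring would hold the two methylene ends permanently in position at no conformational cost. The forecaster reasoned that no acid would polarise the carbonyl and that the ethoxymethyl group would do little to lower the barrier. It expected a plain aldehyde to react more slowly than an all-carbon partner. For the overall change the forecaster reasoned that trading two pi bonds for two sigma bonds would release energy. It expected the new tetrasubstituted double bond to be well stabilised and the ring penalty to be modest.

For the numbers, unless something else is named, an energy here is an electronic energy at ωB97M-V/def2-TZVP on geometries from B3LYP-D3(BJ)/def2-SVP in the gas phase and a barrier is counted from the separated molecules. The transition state computed for this step is the exo one; the endo one lies lower in energy. The calculation gives a 25.5 kcal/mol barrier above the separated molecules, in electronic energy at ωB97M-V/def2-TZVP//B3LYP-D3(BJ)/def2-SVP in the gas phase. The blind forecast of 22.0 kcal/mol for the barrier in electronic energy above the separated molecules at ωB97M-V/def2-TZVP//B3LYP-D3(BJ)/def2-SVP in the gas phase lies 3.5 kcal/mol under the calculated value.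

The minimum at the reactant end offers a second starting point, and it comes with a 30.7 kcal/mol barrier above the complex of the two partners, in electronic energy at ωB97M-V/def2-TZVP//B3LYP-D3(BJ)/def2-SVP in the gas phase. The distance between these two zeros has a number of its own. Counted from the complex of the two partners the barrier in electronic energy at B3LYP-D3(BJ)/def2-SVP in the gas phase is 7.8 kcal/mol higher than counted from the separated molecules. One caution: in a basis of this size each partner borrows the other's basis functions once the two are close, which lowers the complex and the transition state by a few kcal/mol against the separated molecules (basis-set superposition).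

The next variable is the method, on unchanged geometries. The barrier in electronic energy above the separated molecules in the gas phase, always with the saddle point and the minima on both sides as optimised at B3LYP-D3(BJ)/def2-SVP, comes to 19.6 kcal/mol at B3LYP-D3(BJ)/def2-SVP, 18.9 kcal/mol at B3LYP-D3(BJ)/6-31G(d), 23.8 kcal/mol at B3LYP-D3(BJ)/def2-TZVP, 25.0 kcal/mol at M06-2X/def2-TZVP and 25.5 kcal/mol at ωB97M-V/def2-TZVP. Three comparisons with the method of the geometries spell this out. Set against B3LYP-D3(BJ)/def2-SVP, B3LYP-D3(BJ)/6-31G(d)//B3LYP-D3(BJ)/def2-SVP moves the barrier, counted from the separated molecules, by 0.7 kcal/mol: the two values count as about the same; both barriers are in electronic energy in the gas phase. Staying with the same functional, set against B3LYP-D3(BJ)/def2-SVP, B3LYP-D3(BJ)/def2-TZVP//B3LYP-D3(BJ)/def2-SVP raises the barrier, counted from the separated molecules, by 4.2 kcal/mol; both barriers are in electronic energy in the gas phase. A change of functional comes next: set against B3LYP-D3(BJ)/def2-SVP, M06-2X/def2-TZVP//B3LYP-D3(BJ)/def2-SVP raises the barrier, counted from the separated molecules, by 5.4 kcal/mol; both barriers are in electronic energy in the gas phase.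

Solvent comes last. In the first solvent, the barrier, counted from the separated molecules, rises by 1.1 kcal/mol on the way from the gas phase into a conductor-like polarizable continuum model of acetonitrile, at B3LYP-D3(BJ)/def2-SVP, in electronic energy, while the barrier, counted from the separated molecules, moves by 0.7 kcal/mol on the way from the gas phase into the SMD (solvation model based on density) continuum model of acetonitrile, at B3LYP-D3(BJ)/def2-SVP, in electronic energy: the two values count as about the same. In the second solvent, the barrier, counted from the separated molecules, moves by 0.6 kcal/mol on the way from the gas phase into a conductor-like polarizable continuum model of toluene, at B3LYP-D3(BJ)/def2-SVP, in electronic energy: the two values count as about the same, while the barrier, counted from the separated molecules, moves by 0.4 kcal/mol on the way from the gas phase into the SMD (solvation model based on density) continuum model of toluene, at B3LYP-D3(BJ)/def2-SVP, in electronic energy: the two values count as about the same.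

What remains is where the step leads. The path has a reaction energy of -18.8 kcal/mol between the minima at the two ends of the path, in electronic energy at ωB97M-V/def2-TZVP//B3LYP-D3(BJ)/def2-SVP in the gas phase. The same path has a reaction energy of -15.7 kcal/mol between the minima at the two ends of the path, in electronic energy at B3LYP-D3(BJ)/def2-SVP in the gas phase. The step has a reaction energy of -24.3 kcal/mol between the separate, relaxed molecules of the two sides, in electronic energy at ωB97M-V/def2-TZVP//B3LYP-D3(BJ)/def2-SVP in the gas phase. On the overall energy, the blind forecast of -22.0 kcal/mol for the reaction energy in electronic energy between the separate, relaxed molecules of the two sides at ωB97M-V/def2-TZVP//B3LYP-D3(BJ)/def2-SVP in the gas phase lies 2.3 kcal/mol over the calculated value.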